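What stands on the reacting atoms in `CC(C)/[CH:6]=[S+:7]/[O-:8].Fc1cccc([CH:3]=[CH2:1])c1>>CC(C)[C@@H:6]1[S:7][O:8][C@H:3](c2cccc(F)c2)[CH2:1]1`? C6 carries an isopropyl group and is doubly bonded to S7. S7 bears the formal positive charge and O8 the formal negative one. C3 carries a phenyl ring with fluorine meta to the alkene, and C1 is a bare methylene end.

As drawn, from left to right, this step is a 1,3-dipolar cycloaddition of a sulfine (a thiocarbonyl oxide) to an alkene.

What must change? C6-C1 forms and O8-C3 forms. C6-S7 drops to a single bond, and C1-C3 drops to a single bond. The product ring holds five atoms: C6, S7, O8, C3 and C1.

What should the barrier be? The forecaster reasoned that the weak carbon-sulfur pi bond of the sulfine would be easily surrendered and that the conjugated alkene would be activated. The aryl group should stabilize the partial charge developing at C3. Dispersion between the aryl ring and the sulfine should lower the electronic barrier somewhat.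

What of the overall energy? The forecaster reasoned that two pi bonds would be traded for two sigma bonds and that the charge separation of the sulfine would be quenched. The step should be clearly downhill, and the weak sulfur-oxygen bond and the new ring should temper that.

A sceptic first asks what "barrier" means here. Unless something else is named, an energy here is an electronic energy at ωB97M-V/def2-TZVP on geometries from B3LYP-D3(BJ)/def2-SVP in the gas phase, and a barrier is counted from the separated molecules.

How high is the saddle point on that count? The calculation gives a barrier of 15.7 kcal/mol in electronic energy above the separated molecules at ωB97M-V/def2-TZVP//B3LYP-D3(BJ)/def2-SVP in the gas phase.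

The blind forecast of 13.0 kcal/mol for the barrier in electronic energy above the separated molecules at ωB97M-V/def2-TZVP//B3LYP-D3(BJ)/def2-SVP in the gas phase was 2.7 kcal/mol too low.

Is bare electronic energy the whole answer? Zero-point energy is the vibrational energy that a molecule keeps even in its lowest state. With that term the count comes to a barrier of 17.2 kcal/mol in electronic energy with zero-point energy above the separated molecules at ωB97M-V/def2-TZVP//B3LYP-D3(BJ)/def2-SVP in the gas phase. Enthalpy comes next, with a barrier of 16.5 kcal/mol in enthalpy above the separated molecules at ωB97M-V/def2-TZVP//B3LYP-D3(BJ)/def2-SVP in the gas phase. Free energy brings a barrier of 30.8 kcal/mol in free energy (harmonic, 1 atm) above the separated molecules at ωB97M-V/def2-TZVP//B3LYP-D3(BJ)/def2-SVP in the gas phase.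

Does the treatment of the low modes matter? Grimme's treatment yields a barrier of 31.7 kcal/mol in free energy (low modes after Grimme, 1 atm) above the separated molecules at ωB97M-V/def2-TZVP//B3LYP-D3(BJ)/def2-SVP in the gas phase. The standard state is the last term to ask about, and it gives a barrier of 28.9 kcal/mol in free energy (harmonic, 1 M) above the separated molecules at ωB97M-V/def2-TZVP//B3LYP-D3(BJ)/def2-SVP in the gas phase. With the low modes treated as well, the figure is a barrier of 29.8 kcal/mol in free energy (low modes after Grimme, 1 M) above the separated molecules at ωB97M-V/def2-TZVP//B3LYP-D3(BJ)/def2-SVP in the gas phase.

Are the separated molecules the right zero? The two partners also form a complex, and counting from it brings a barrier of 22.2 kcal/mol in electronic energy above the complex of the two partners at ωB97M-V/def2-TZVP//B3LYP-D3(BJ)/def2-SVP in the gas phase. In free energy that zero gives a barrier of 25.5 kcal/mol in free energy (harmonic, 1 atm) above the complex of the two partners at ωB97M-V/def2-TZVP//B3LYP-D3(BJ)/def2-SVP in the gas phase.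

Where does the step lead? The path ends with a reaction energy of -29.1 kcal/mol in electronic energy between the minima at the two ends of the path at ωB97M-V/def2-TZVP//B3LYP-D3(BJ)/def2-SVP in the gas phase. The calculation also records a reaction energy of -33.3 kcal/mol in electronic energy between the minima at the two ends of the path at B3LYP-D3(BJ)/def2-SVP in the gas phase. The two sides yield a reaction energy of -36.0 kcal/mol in electronic energy between the separate, relaxed molecules of the two sides at ωB97M-V/def2-TZVP//B3LYP-D3(BJ)/def2-SVP in the gas phase.

The blind forecast of -26.0 kcal/mol for the reaction energy in electronic energy between the separate, relaxed molecules of the two sides at ωB97M-V/def2-TZVP//B3LYP-D3(BJ)/def2-SVP in the gas phase was 10.0 kcal/mol too high.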